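In `C[C:8](=[O:7])/[CH:6]=[CH:1]/Cl`, C8 carries a methyl group and the doubly bonded O7, C6 links C8 to C1, and C1 carries a chlorine atom. In `CCO[CH:2]=[CH2:3]`, C2 carries the ethoxy group through its ether oxygen, and C3 is a bare methylene end. The product as drawn is `CCO[C@@H:2]1[O:7][C:8](C)=[CH:6][C@@H:1](Cl)[CH2:3]1`, in which a six-membered ring holds O7, C2, C3, C1, C6 and C8. Two bonds form, C1-C3 and O7-C2. As drawn, C1-C6 drops to a single bond, C8-O7 drops to a single bond and C3-C2 drops to a single bond, while C6-C8 rises to a double bond. As drawn, from left to right, this step is a hetero-Diels-Alder reaction of a heterodiene with an alkene.

From the structures one would expect C3 to be the nucleophilic end of its double bond, since the ether oxygen should push density onto it. C2 should then be the electrophilic end. The forecaster reasoned that C1 is the electrophilic site of the other partner and that O7 is its nucleophilic site. Polarities matched in this way should bring the change in C1-C3 before the change in O7-C2. The forecaster argued that the chlorine on C1 should help that molecule accept electron density, and that this should keep the barrier down. The forecaster concluded that the transition state should be central overall. The path should run in one stage from the complex to the product, with no intermediate.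

Two conventions apply to what comes next. Unless something else is named, an energy here is an electronic energy at B3LYP-D3(BJ)/def2-SVP in the gas phase and a barrier is counted from the complex of the two partners. The charges are IAO charges and the bond orders are of Wiberg's kind, in the IAO basis.

Along the path, the distances to watch are those of C1-C3 and O7-C2. At 2% of the stretch of the path in which the bonds change, the electronic energy at B3LYP-D3(BJ)/def2-SVP in the gas phase is 8.5 kcal/mol above the complex of the two partners, with C1-C3 at 2.57 Å (bond order 0.08), O7-C2 at 2.58 Å (0.04).

Where does the transition state lie? The transition state lies at 38% of the stretch of the path in which the bonds change.

How do C1-C3 and O7-C2 stand at that saddle point? At 38% of the stretch of the path in which the bonds change, the electronic energy at B3LYP-D3(BJ)/def2-SVP in the gas phase is 18.0 kcal/mol above the complex of the two partners, with C1-C3 at 2.00 Å (bond order 0.50), O7-C2 at 2.32 Å (0.18).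

How high is the climb to it? With the stronger functional on the same geometries, the calculation gives a barrier of 22.5 kcal/mol above the complex of the two partners, in electronic energy at ωB97M-V/def2-TZVP//B3LYP-D3(BJ)/def2-SVP in the gas phase. The path's own energies put it at a barrier of 18.0 kcal/mol above the complex of the two partners, in electronic energy at B3LYP-D3(BJ)/def2-SVP in the gas phase. The blind forecast of 17.0 kcal/mol for the barrier in electronic energy above the complex of the two partners at B3LYP-D3(BJ)/def2-SVP in the gas phase came out 1.0 kcal/mol too low, which counts as a hit. On the position of the saddle point, the blind forecast that the transition state would be central does not hold: the two forming bonds have made 35% of their change in bond order at the transition state, on average: by that measure (under 40% early, over 60% late) it is early; where it lies on the way, in per cent of the stretch, is another measure.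

Do C1-C3 and O7-C2 change together or one after the other? At the transition state, C1-C3 is further along than O7-C2. C1-C3 has made half of its change by 38% of the stretch of the path in which the bonds change, and O7-C2 has made half of its change by 65% of that stretch. As for the sequence, the blind forecast that C1-C3 would change before O7-C2 along the path holds: along the path C1-C3 changes before O7-C2.

The next point to read again concerns C1-C3 and O7-C2. At 50% of the stretch of the path in which the bonds change, the electronic energy at B3LYP-D3(BJ)/def2-SVP in the gas phase is 14.4 kcal/mol above the complex of the two partners, with C1-C3 at 1.79 Å (bond order 0.75), O7-C2 at 2.23 Å (0.30). The point at 50% of that stretch is not the path's end: its energy stands 42.5 kcal/mol above the minimum at the product end of the path. The calculation gives a reaction energy of -28.1 kcal/mol between the minima at the two ends of the path, in electronic energy at B3LYP-D3(BJ)/def2-SVP in the gas phase. The blind forecast that the path would run in one stage holds: the path has a single stage.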